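`[CH:8]#[N+:1][CH2-:6].c1cncc(C[C:4]#[CH:5])c1`

Two new bonds have to be made, C8-C5 and C6-C4, and no bond is drawn as breaking: `[CH:8]#[N+:1][CH2-:6].c1cncc(C[C:4]#[CH:5])c1>>c1cncc(C[C:4]2=[CH:5][CH:8]=[N:1][CH2:6]2)c1`

The step drawn here, read from left to right, is a 1,3-dipolar cycloaddition of a nitrile ylide to an alkyne.

The partner on the left is a short chain. C8 carries one hydrogen and is triple-bonded to N1. N1 bears a formal positive charge and is joined to C6, a methylene carbon with a formal negative charge. The partner beside it is a terminal alkyne: C5 carries the hydrogen, and C4 carries a methylene group that links it to a pyridine ring.

On the right, C5 is joined to C8 and C4 is joined to C6. C5-C4 is drawn as a triple bond on the left and as a double bond on the right, and C8 is now double-bonded to N1. The formal charges on N1 and C6 are gone from the drawing. Read around the new ring, the atoms run C4, C5, C8, N1, C6 and back to C4.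

The product holds a new five-membered ring with one nitrogen in it. The pyridine ring and its methylene link are drawn alike on both sides.

The pairs of atoms to watch along the path are C8 with C5 and C6 with C4. The level is B3LYP-D3(BJ)/def2-SVP in the gas phase, the energies are given in electronic energy and a barrier is counted from the complex of the two partners, unless something else is named. Bond orders are Wiberg bond orders in the IAO basis. 2% into the stretch of the path in which the bonds change, the electronic energy at B3LYP-D3(BJ)/def2-SVP in the gas phase stands at 8.2 kcal/mol above the complex of the two partners; C8-C5 is 2.70 Å long (bond order 0.07), C6-C4 is 2.76 Å long (0.05).

Where along the path does the transition state lie? 27% of the stretch of the path in which the bonds change lies before the transition state.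

How high does that transition state stand? The calculation gives a barrier of 13.0 kcal/mol above the complex of the two partners, in electronic energy at B3LYP-D3(BJ)/def2-SVP in the gas phase. Beside it stands a barrier of 14.6 kcal/mol above the complex of the two partners, in electronic energy at ωB97M-V/def2-TZVP//B3LYP-D3(BJ)/def2-SVP in the gas phase.

How far have the two forming bonds come at that transition state? Early or late is judged here by the bond orders: on average the two forming bonds have come 21% of their way at the transition state (early under 40%, late over 60%), which makes it early; the place on the way, in per cent of the stretch, is a second measure.

Which of the two, C8-C5 or C6-C4, has come further there? At the transition state, C8-C5 and C6-C4 are about equally far along.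

And along the whole stretch, do C8-C5 and C6-C4 change together, or one after the other? Along the path C6-C4 and C8-C5 change together.

At what point does each of them reach the middle of its change? C8-C5 reaches half of its change at 50% of the stretch of the path in which the bonds change, and C6-C4 reaches half of its change at 48% of that stretch.

Then look again at the pairs C8 with C5 and C6 with C4. 76% into the stretch of the path in which the bonds change, the electronic energy at B3LYP-D3(BJ)/def2-SVP in the gas phase stands at 37.9 kcal/mol below the complex of the two partners; C8-C5 is 1.85 Å long (bond order 0.87), C6-C4 is 1.89 Å long (0.84).

The path goes on beyond the point at 76% of that stretch: the energy there is still 48.7 kcal/mol above the minimum at the product end of the path. The calculation finds a reaction energy that comes to -86.6 kcal/mol between the minima at the two ends of the path, in electronic energy at B3LYP-D3(BJ)/def2-SVP in the gas phase.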